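`[Rh+2:3]<-1<-2<-3<-4(<-[n:5]5c(-c6[cH:1]c(cc(OC)c6)OC)ccc6ccc(nc65)C)([O:4]C(C)=[O:6])<-[cH]5[cH]4[cH-]1[cH]2[cH]53`

On both sides of this step you find the naphthyridine with its methyl group, the aryl ring with its two methoxy groups, and the hold of N5 on Rh3. You asked what moves, and the drawing gives the first answer: `[Rh+2:3]<-1<-2<-3<-4(<-[n:5]5c(-c6[cH:1]c(cc(OC)c6)OC)ccc6ccc(nc65)C)([O:4]C(C)=[O:6])<-[cH]5[cH]4[cH-]1[cH]2[cH]53>>[Rh+2:3]<-1<-2<-3<-45(<-[n:5]6c7c(ccc6-c6cc(cc([c:1]56)OC)OC)ccc(n7)C)(<-[cH]5[cH-]4[cH]3[cH]1[cH]52)<-[O:4]=C(C)[OH:6]`

What happens here is a carbon-hydrogen cleavage at rhodium in which a bound carboxylate takes the hydrogen. In the starting complex Rh3 bears cyclopentadienyl and acetate. The neural network potential OrbMol v2 provided both geometries and energies. By the drawing, Rh3-C1 and H1-O6 form, and C1-H1 breaks. The aryl ring hangs on the naphthyridine carbon beside N5, and C1 lies on that ring between the carbon joined to the naphthyridine and a carbon bearing methoxy. O4 is the acetate oxygen on the metal, and O6 is the other acetate oxygen, hanging free. At the finish a five-membered ring runs through Rh3, N5 and C1, and acetic acid stays on the metal through its carbonyl oxygen O4, with the former H1 now on O6. At the start C1 is within reach of Rh3, a contact that is not drawn.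

The drawing leaves the shape open, and we can ask about it in turn. How far along is the metal at the top? At the top Rh3-C1 is 2.15 Å; it is 2.32 Å at the outset and 2.03 Å at the finish. Where is the hydrogen on its way across? At the outset C1-H1 is 1.09 Å, at the top 1.24 Å; H1-O6 runs from 1.42 Å at the top to 0.99 Å at the finish. Along what line does H1 travel between C1 and O6? The angle C1-H1-O6 is 175° at the top. Does O4 let go of the metal? At the outset Rh3-O4 is 2.03 Å, at the top 2.07 Å, at the finish 2.14 Å. What angles does the metal hold around C1? At the top the angle O4-Rh3-C1 comes to 96°, and the angle N5-Rh3-C1 is 78° at the top and 78° at the finish.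

Now the energies. OrbMol v2 imitates ωB97M-V/def2-TZVPD; a small network trained at this level on like steps corrected the electronic energies. The complex holds one positive charge in all, and no counterion was included. Barriers start from the starting form, as gas-phase electronic energy. The step takes a climb of 4.6 kcal/mol to the saddle point. The barrier belongs to one initial conformer. The barrier counts from the form with a free carboxylate arm, not from the chelate. The second minimum sits 10.7 kcal/mol below the first, and that leaves 15.3 kcal/mol for the reverse step. The electronic energies contain no zero-point energy, while a hydrogen moves in this step. Only this step of the cycle was computed.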